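How high is the barrier of this step, and is there one number for it?

Good question, and we can take it slowly, starting from the drawing: `O=[C:2]=[C:6](Cl)Cl.CC(=O)N(C)C[C:9]#[CH:7]>>CC(=O)N(C)C[C:9]1=[CH:7][C:2](=O)[C:6]1(Cl)Cl`. In the molecule on the left, with its two double bonds in a row, C2 carries the oxygen and C6 carries two chlorine atoms. In the other molecule, C7 is the end carbon of the triple bond and bears a hydrogen, while C9 bears a methylene group. That methylene group leads to an amide nitrogen, which also holds a methyl group and an acetyl group.

Now compare the two sides. C6-C9 forms, and C2-C7 forms in the same step. C6-C2 drops to a single bond, and C7-C9 drops to a double bond. The oxygen stays on its carbon as a ketone, and the two chlorine atoms stay on theirs. The product contains a four-membered ring. The step drawn here, read from left to right, is a [2+2] cycloaddition of a ketene with an alkyne to a cyclobutenone.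

Three questions lie open. How high is the saddle point between the two ends? From where is its height counted? And what happens to the number when the level changes on the same structures?

Unless the sentence names something else, read every energy as electronic energy at ωB97M-V/def2-TZVP on geometries from B3LYP-D3(BJ)/def2-SVP in the gas phase and every barrier as measured from the separated molecules. On that footing, the saddle point has a barrier that comes to 11.6 kcal/mol in electronic energy above the separated molecules at ωB97M-V/def2-TZVP//B3LYP-D3(BJ)/def2-SVP in the gas phase. There is a second place to start the count, the minimum that the two molecules form at the reactant end of the path. From there, the same saddle point has a barrier that comes to 16.3 kcal/mol in electronic energy above the complex of the two partners at ωB97M-V/def2-TZVP//B3LYP-D3(BJ)/def2-SVP in the gas phase. How far apart do the two zeros lie at the level of the geometries? Counted from the complex of the two partners the barrier in electronic energy at B3LYP-D3(BJ)/def2-SVP in the gas phase is 7.4 kcal/mol higher than counted from the separated molecules. The depth of the complex is no sharp number here: in a double-zeta basis close partners borrow each other's basis functions, and that lowers both the complex and the transition state by a few kcal/mol against the separated molecules.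

Now keep the structures as they are and change only the method and basis set. Level after level on the same structures (the saddle point and the minima on both sides, from B3LYP-D3(BJ)/def2-SVP), the barrier in electronic energy above the separated molecules in the gas phase reads 5.5 kcal/mol at B3LYP-D3(BJ)/def2-SVP, 8.7 kcal/mol at B3LYP-D3(BJ)/def2-TZVP, 10.6 kcal/mol at ωB97X-D/6-311+G(d,p) and 11.6 kcal/mol at ωB97M-V/def2-TZVP. Taken one at a time, going from B3LYP-D3(BJ)/def2-SVP to B3LYP-D3(BJ)/def2-TZVP//B3LYP-D3(BJ)/def2-SVP, in electronic energy in the gas phase, raises the barrier, counted from the separated molecules, by 3.2 kcal/mol. Likewise, going from B3LYP-D3(BJ)/def2-SVP to ωB97X-D/6-311+G(d,p)//B3LYP-D3(BJ)/def2-SVP, in electronic energy in the gas phase, raises the barrier, counted from the separated molecules, by 5.1 kcal/mol.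

Where does the step lead? The path has a reaction energy that comes to -55.1 kcal/mol in electronic energy between the minima at the two ends of the path at B3LYP-D3(BJ)/def2-SVP in the gas phase. It also has a reaction energy that comes to -54.1 kcal/mol in electronic energy between the minima at the two ends of the path at ωB97M-V/def2-TZVP//B3LYP-D3(BJ)/def2-SVP in the gas phase.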